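Question: which bonds change between which atoms in the step `N#CC[C:7](CC#N)=[C:1]=O.FC(F)(F)[C:6]#[CH:9]>>N#CC[C:7]1(CC#N)[C:1](=O)[C:6](C(F)(F)F)=[CH:9]1`, and what is its barrier? In the ketene `N#CC[C:7](=[C:1]=O)CC#N`, the reacting carbon C7 carries two cyanomethyl groups, each a methylene carbon bound to a cyano group. C7 is double-bonded to C1, the central carbon of the ketene, and C1 is double-bonded to oxygen. In the alkyne `[CH:9]#[C:6]C(F)(F)F`, the triple bond C6-C9 has the trifluoromethyl group on C6 and a hydrogen on the terminal carbon C9. The step drawn here, read from left to right, is a [2+2] cycloaddition of a ketene with an alkyne to a cyclobutenone. Two bonds form. C7-C9 forms between the ketene carbon with the two cyanomethyl groups and the alkyne carbon with the hydrogen. C1-C6 forms between the central ketene carbon and the alkyne carbon with the trifluoromethyl group. C7-C1 drops to a single bond, and C6-C9 drops to a double bond. The product `N#CC[C:7]1(CC#N)[CH:9]=[C:6](C(F)(F)F)[C:1]1=O` has a four-membered ring of C7, C1, C6 and C9. In that ring C1 is the ketone carbon, with C7 and C6 as its ring neighbours, and the trifluoromethyl group stands on the carbon next to it. C7 now has four carbon neighbours: C1, C9 and the two methylene carbons. Neither reactant carries a formal charge, and the product carries none. A solvent model enters by single points alone, on the geometries optimised in the gas phase; the barriers told here are electronic energies, all at B3LYP-D3(BJ)/def2-SVP; each barrier stands above the separated molecules. This step has a barrier of 21.4 kcal/mol in the gas phase and one of 21.0 kcal/mol in a conductor-like polarizable continuum model of acetonitrile: a change of -0.4 kcal/mol. In the class as counted, 80 steps, a median shift of -1.7 kcal/mol is found, and a span of -3.2 kcal/mol to -0.4 kcal/mol for eight of ten; this step belongs to those counted and lies at the upper edge of that span. Turning to a further step of this class, take 1.7 kcal/mol off the value in the gas phase, and the result estimates that step's barrier in the conductor-like model of acetonitrile, the margin being 1.5 kcal/mol, the farthest that the span runs from its median; such a margin leaves the continuum model's own error aside; with 1.5 kcal/mol of margin on 1.7 kcal/mol, eight cases of ten share the sign of the shift, while its size runs from -3.2 kcal/mol to -0.4 kcal/mol. With this step's own numbers the rule reads 21.4 kcal/mol less 1.7 kcal/mol, or 19.7 kcal/mol, beside 21.0 kcal/mol computed in the conductor-like model of acetonitrile, and that leaves 1.3 kcal/mol, inside the margin; without the 1.7 kcal/mol of the rule the gap is 0.4 kcal/mol, the smaller of the two: here the 1.7 kcal/mol takes the estimate further off. With the geometries unchanged, a better level, ωB97M-V/def2-TZVP, gives this step a gas-phase barrier of 29.8 kcal/mol.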